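I start where the forecaster started, at the ring that closes in `[CH:5]#[N+:2][NH-:7].c1coc([C:3]#[CH:4])n1>>c1coc(-[c:3]2[nH:7][n:2][cH:5][cH:4]2)n1`.

As drawn, from left to right, this step is a 1,3-dipolar cycloaddition of a nitrile imine to an alkyne.

Partner A is `[CH:5]#[N+:2][NH-:7]`, which bears N2, C5 and N7, and partner B is `[CH:4]#[C:3]c1ncco1`, which bears C3 and C4.

I read the drawing once more and commit to what it shows. Partner A is a chain of three heavy atoms, C5, N2 and N7, with a formal plus on N2 and a formal minus on N7. Partner B has a triple bond between C3 and C4. C4 carries a hydrogen, and C3 carries the ring with oxygen and nitrogen. Two bonds must form, C5-C4 and N7-C3. The new ring holds five atoms: C3, C4, C5, N2 and N7.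

Now I follow the forecaster's reasoning. The forecaster reasoned that the new ring would release a great deal of energy. It expected both forming bonds to be long at the transition state. The forecaster concluded that the transition state should be early.

Next, the two ends. The forecaster thought the ring on C3 would lower the empty orbital of the alkyne. It reasoned that C5 would be the nucleophilic end of partner A. C5 was expected to reach for the terminal carbon C4. The forecaster judged that N7 would engage C3 more weakly beside the ring. The forecaster expected an uneven pair of bonds at the saddle point, with C5-C4 the shorter and N7-C3 the longer.

Then the height. The forecaster thought partner A would be reactive and the alkyne would be a good partner for it. It guessed a figure for the barrier above the complex from that.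

I write those guesses down and open the calculation. I take the forming bonds one at a time. The optimised saddle point has C5-C4 at 2.37 Å at the transition state. The forecast of 2.20 Å for C5-C4 came out 0.17 Å too short. At the other end of the new ring I read N7-C3 at 2.36 Å. The forecast of 2.45 Å for N7-C3 came out 0.09 Å too long, which counts as a hit. For scale I set beside them C5-C4 at 1.41 Å at the product end of the path and N7-C3 at 1.36 Å.

A convention comes in here: by bond order is meant the Wiberg bond order in the IAO basis, by charge the IAO charge, at B3LYP-D3(BJ)/def2-SVP. The forming bonds carry a C5-C4 bond order of 0.24 at the transition state and an N7-C3 bond order of 0.19. The bond order of C5-C4 at the transition state, 0.24, and that of N7-C3, 0.19, are about the same. The bonds inherited from the partners stand at an N2-N7 bond order of 1.53 at the transition state, a C5-N2 bond order of 2.14 and a C4-C3 bond order of 2.56. C5-C4 stands at 17% of its change in bond order, and N7-C3 stands at 15% of its change in bond order. On average the two forming bonds stand at 16% of their change in bond order. C5-C4 and N7-C3 are about equally far along at the transition state. Along the path the bonds change in one stage. The blind forecast that the transition state would be early holds: the transition state is early.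

Now the orbitals of the partners. I line up the HOMO of partner A at -6.5 eV at B3LYP-D3(BJ)/def2-SVP and the LUMO of partner A at -0.7 eV at B3LYP-D3(BJ)/def2-SVP. Beside them I put the HOMO of partner B at -6.8 eV at B3LYP-D3(BJ)/def2-SVP and the LUMO of partner B at -1.3 eV at B3LYP-D3(BJ)/def2-SVP. The gap from the HOMO of partner B to the LUMO of partner A at B3LYP-D3(BJ)/def2-SVP, 6.1 eV, is larger than the gap from the HOMO of partner A to the LUMO of partner B at B3LYP-D3(BJ)/def2-SVP, 5.2 eV. I check the charge as well. Partner A has given up 0.09 e of charge at the transition state, and partner B has taken up 0.09 e of charge at the transition state.

Energies come last. Energies are given in electronic energy at ωB97M-V/def2-TZVP//B3LYP-D3(BJ)/def2-SVP in the gas phase and a barrier is counted from the complex of the two partners, unless something else is named. The step as a whole comes to a -111.1 kcal/mol reaction energy at ωB97M-V/def2-TZVP//B3LYP-D3(BJ)/def2-SVP in the gas phase, in electronic energy, between the minima at the two ends of the path. I split the saddle point into its parts. The electronic distortion energy of partner A at B3LYP-D3(BJ)/def2-SVP in the gas phase, 9.5 kcal/mol, is larger than that of partner B, 5.9 kcal/mol. Set against that stands an electronic interaction energy of -12.6 kcal/mol between the two distorted partners at the transition state at B3LYP-D3(BJ)/def2-SVP in the gas phase.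

One number remains, the climb itself. Keeping the structures of the saddle point and of the minima on both sides as B3LYP-D3(BJ)/def2-SVP gave them, the barrier in electronic energy above the complex of the two partners in the gas phase is 12.1 kcal/mol at B3LYP-D3(BJ)/def2-SVP, 10.7 kcal/mol at B3LYP-D3(BJ)/6-31G(d), 12.4 kcal/mol at B3LYP-D3(BJ)/def2-TZVP, 11.0 kcal/mol at PBE0-D3(BJ)/def2-TZVP and 12.1 kcal/mol at ωB97M-V/def2-TZVP. The blind forecast of 12.0 kcal/mol for the barrier in electronic energy above the complex of the two partners at ωB97M-V/def2-TZVP//B3LYP-D3(BJ)/def2-SVP in the gas phase came out 0.1 kcal/mol too low, which counts as a hit.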